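The bonds to be made and broken are read from `COc1ccc([N+:4]([CH-:5][CH:2]=[CH2:9])=[CH2:7])cc1>>COc1ccc([N:4]2[CH:5]=[CH:2][CH2:9][CH2:7]2)cc1`. As drawn, from left to right, this step is a 1,5-electrocyclisation of a C-vinyl azomethine ylide. The reactant is an open-chain ylide: N4 bears a formal positive charge, and C5, its neighbour, bears a formal negative charge. N4 is double-bonded to C7, a methylene end with two hydrogens, and it also carries a phenyl ring with a methoxy group para to N4. C5 holds one hydrogen and links N4 to the vinyl group, in which C2 holds one hydrogen and C9 is a second methylene end, double-bonded to C2. The product is neutral and carries no formal charges. It holds a five-membered ring of one nitrogen and four carbons. The new bond is C7-C9, and it joins the two methylene ends of the reactant. N4-C7 drops to a single bond, C2-C9 drops to a single bond, and C5-C2 rises to a double bond, the one double bond of the new ring. No pair of atoms bonded in the reactant is separated in the product. The comparison is of electronic energies in the gas phase; the two levels differ in how the energy is computed, not in the structures: the geometries are those of B3LYP-D3(BJ)/def2-SVP; reaction energies are differences between the reactant and the product, each at its lowest located minimum. At B3LYP-D3(BJ)/def2-SVP this step's reaction energy is -40.2 kcal/mol; at B3LYP-D3(BJ)/def2-TZVP it is -37.1 kcal/mol; that is a shift of +3.1 kcal/mol. Over 124 counted steps of this class, shifts run from +2.3 kcal/mol to +3.9 kcal/mol in eight cases of ten, with a median of +2.9 kcal/mol; among those counted, this step lies inside that span. As to a further step of the class, its reaction energy at B3LYP-D3(BJ)/def2-SVP plus 2.9 kcal/mol stands for the one at B3LYP-D3(BJ)/def2-TZVP; 1.0 kcal/mol is the margin, as far as that span reaches from the median; such a margin covers the move from one level to the other and says nothing of the error left at the second. For this step the rule yields -40.2 kcal/mol plus 2.9 kcal/mol, that is -37.3 kcal/mol, against -37.1 kcal/mol at B3LYP-D3(BJ)/def2-TZVP, a gap of 0.2 kcal/mol, inside the margin.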